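In the terminal alkyne `[CH:8]#[C:3]Cc1cc(F)cc(F)c1`, C8 bears a single hydrogen, and C3 bears a methylene group that links it to a benzene ring with fluorine atoms at both positions meta to that link. In the sulfenic acid `C[S:9][OH:5]`, S9 bears a methyl group and O5, and O5 bears H5. The reaction as drawn is `Fc1cc(F)cc(C[C:3]#[CH:8])c1.C[S:9][OH:5]>>C[S@:9]([C:3](Cc1cc(F)cc(F)c1)=[CH2:8])=[O:5]`. The step drawn here, read from left to right, is a syn addition of a sulfenic acid to an alkyne over five centres, giving the vinyl sulfoxide. Two bonds form and one breaks. The O5-H5 bond breaks, and H5 is taken up by the terminal alkyne carbon in the new C8-H5 bond. At the internal alkyne carbon, S9 is attached through the new C3-S9 bond. The C8-C3 link, drawn triple in the alkyne, and the S9-O5 link, drawn single in the sulfenic acid, are both drawn double in the product `[CH2:8]=[C:3](Cc1cc(F)cc(F)c1)[S@@:9](C)=[O:5]`. In that vinyl sulfoxide, C8 is a terminal methylene carbon, C3 bears S9 and the benzylic methylene group, and S9, bearing the methyl group, C3 and the oxygen O5, is a stereocentre as drawn. Geometries from B3LYP-D3(BJ)/def2-SVP; on them electronic energies in the gas phase, barriers from the separated molecules. This step's barrier is 11.7 kcal/mol at M06-2X/def2-TZVP and 11.1 kcal/mol at ωB97M-V/def2-TZVP: it moves by -0.6 kcal/mol. The median move among 338 steps of its class computed alike is -0.6 kcal/mol; between -1.1 kcal/mol and -0.3 kcal/mol fall eight of ten moves: this step lies inside that span. Take what M06-2X/def2-TZVP gives for the barrier of a next step computed alike, add the class's median, and the result estimates the ωB97M-V/def2-TZVP barrier within an allowance of 0.5 kcal/mol: eight of ten or more of the counted steps lay inside. With nothing added this step's barriers at M06-2X/def2-TZVP and at ωB97M-V/def2-TZVP lie 0.6 kcal/mol apart; counting the median in, the sum is 11.1 kcal/mol, the distance 0.0 kcal/mol: within the allowance. This step belongs to the 338 steps counted.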